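The bonds at stake in `C[C:4]1=[C:2](c2cccc(F)c2)[N:9](C)[C:6](=[O:3])[C:1]1=O>>C[C:4](/[C:2](c1cccc(F)c1)=[N:9]/C)=[C:1]=O.[C-:6]#[O+:3]` are N9-C6 and C6-C1, which break, and N9-C2, C6-O3, C1-C4 and C4-C2, which change their order. The step drawn here, read from left to right, is a loss of carbon monoxide from a pyrrole-2,3-dione to an imidoylketene. The reactant is built on a five-membered ring of C1, C4, C2, N9 and C6. Two carbonyl carbons are neighbours in this ring: C1 bears an unlabelled oxygen, C6 bears O3, and C6-C1 joins them. C6 is also bonded to N9, so C6, O3 and N9 make up an amide group within the ring. N9 bears a methyl group and is joined to C2 by a single bond. C2 bears a fluorophenyl ring, with the fluorine meta to the point of attachment, and is joined to C4 by a carbon-carbon double bond. C4 bears a methyl group and is joined to C1 by a single bond. The two bonds that break are the two that hold C6 in the ring. Read off the drawing, no pair of atoms becomes newly bonded. C6 leaves with O3 as carbon monoxide, `[C-:6]#[O+:3]`, where C6-O3 is drawn as a triple bond, with a formal negative charge on C6 and a formal positive charge on O3. The other product, `C/[N:9]=[C:2](/[C:4](C)=[C:1]=O)c1cccc(F)c1`, is an open chain. In it N9-C2 rises to a double bond, which makes N9 an imine nitrogen. C4-C2 drops to a single bond. C1-C4 rises to a double bond, and C1 now bears its oxygen and C4 in a ketene unit. Electronic energies in the gas phase, barriers from the reactant at its lowest located minimum; both levels on geometries from B3LYP-D3(BJ)/def2-SVP. At B3LYP-D3(BJ)/def2-SVP this step's barrier is 50.4 kcal/mol, at B3LYP-D3(BJ)/def2-TZVP 45.1 kcal/mol: a move by -5.3 kcal/mol. The 84 steps of its class computed alike show -4.9 kcal/mol in the median for that change, eight of ten between -5.8 kcal/mol and -4.6 kcal/mol: this step lies inside that span. The barrier at B3LYP-D3(BJ)/def2-SVP with the class's median added came within 0.9 kcal/mol of the barrier at B3LYP-D3(BJ)/def2-TZVP in eight of ten or more of these steps: allow for as much on a next step of the class. Tried on this step: 45.5 kcal/mol expected, 45.1 kcal/mol found at B3LYP-D3(BJ)/def2-TZVP: off by 0.4 kcal/mol, inside the allowance.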